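`C[C@H:8]1[O:7][CH:5]=[C:4]1c1ccncc1`

Look first at what hangs on the ring. The reactant is a four-membered ring with one oxygen and three carbons in it. Going round it, the atoms are C8, O7, C5 and C4. C8 carries a methyl group and one hydrogen, and it is drawn as a stereocentre. C4 carries a pyridine ring, attached through the carbon opposite the ring nitrogen. C5 carries one hydrogen and nothing else, and it shares the ring's double bond with C4. O7 links C8, a saturated carbon, to C5, an alkene carbon.

The reaction as drawn is `C[C@H:8]1[O:7][CH:5]=[C:4]1c1ccncc1>>C/[CH:8]=[C:4](/c1ccncc1)[CH:5]=[O:7]`. As drawn, from left to right, this step is a four-electron ring opening of a 2H-oxete.

Now set the two sides against each other. O7-C8 breaks, and the four-membered ring is gone. O7-C5 rises to a double bond. C5 is now an aldehyde carbon. C4-C8 rises to a double bond, so the methyl group and the pyridine ring end up on the two carbons of a new alkene. C5-C4 drops to a single bond. C8 is left with its methyl group, its hydrogen and C4, so the stereocentre as drawn is gone. One bond breaks and three bonds change order, and the pyridine ring stays as it is.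

That leaves a few things open. How high is the climb from the reactant? Where on the path does the transition state lie? Does the path stop anywhere on the way through? And how do the length and the bond order of O7-C8 read as the reactant turns into the product?

The level is B3LYP-D3(BJ)/def2-SVP in the gas phase and the energies are given in electronic energy, unless something else is named; a barrier is counted from the minimum at the reactant end of the path. By bond order is meant the Wiberg bond order in the IAO basis, by charge the IAO charge.

The bond to keep an eye on is O7-C8, the one bond that breaks. Look at it on the climb, where at 27% of the stretch of the path in which the bonds change the electronic energy at B3LYP-D3(BJ)/def2-SVP in the gas phase is 17.8 kcal/mol above the minimum at the reactant end of the path, with O7-C8 at 1.81 Å (bond order 0.74).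

Next comes the top of the climb. Where on the path does it stand? The transition state comes at 59% of the stretch of the path in which the bonds change. Judged by how far the bond changes have come, the transition state is central. And the bond that breaks: where on the path is its change at the midpoint? O7-C8 is half changed at 57% of the stretch of the path in which the bonds change.

How high is that top? The calculation gives a barrier of 27.8 kcal/mol in electronic energy above the minimum at the reactant end of the path at B3LYP-D3(BJ)/def2-SVP in the gas phase. Beside it stands a barrier of 31.2 kcal/mol in electronic energy above the minimum at the reactant end of the path at ωB97M-V/def2-TZVP//B3LYP-D3(BJ)/def2-SVP in the gas phase.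

Is there a stop anywhere on the way? The path runs in one stage.

Now go on to the far side of the top and look at the same bond again. There, at 78% of the stretch of the path in which the bonds change the electronic energy at B3LYP-D3(BJ)/def2-SVP in the gas phase is 23.6 kcal/mol above the minimum at the reactant end of the path, with O7-C8 at 2.19 Å (bond order 0.24). At 78% of that stretch the path is not yet at its end: the energy there lies 44.1 kcal/mol above the minimum at the product end of the path. The step has a reaction energy in electronic energy between the minima at the two ends of the path at B3LYP-D3(BJ)/def2-SVP in the gas phase that comes to -20.5 kcal/mol.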